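`CC1=C(C=O)[C@H:6]2[N:8]=[N:9][C@:2]1(C)[N:5]=[N:1]2`

Let us look at the bicycle on the board before anything moves. Its two bridgeheads are C2 and C6, and three bridges join them: N5 and N1 on one side, N9 and N8 on another, and two ring carbons linked by a double bond on the third. C2 carries a methyl group and holds no hydrogen, while C6 carries one hydrogen. Next to C2, the ring carbon bears a second methyl group. Next to C6, the ring carbon bears the aldehyde group.

We write the step out in full: `CC1=C(C=O)[C@H:6]2[N:8]=[N:9][C@:2]1(C)[N:5]=[N:1]2>>Cc1c(C=O)[cH:6][n:8][n:9][c:2]1C.[N:1]#[N:5]`. Two bonds break, C2-N5 and N1-C6, and the pair N1 and N5 leaves as dinitrogen. N8 and N9 stay behind in the new ring, between C6 and C2. The step drawn here, read from left to right, is a retro-Diels-Alder loss of dinitrogen from the bicyclic adduct of an azine and an alkyne.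

We have one set of geometries: the saddle point and the minima on both sides are optimised at B3LYP-D3(BJ)/def2-SVP in the gas phase, and every other level here is a single point on them. How high is the saddle point above the bicycle? And how far does that number differ from one level to the next? Unless something else is named, an energy here is an electronic energy at B3LYP-D3(BJ)/def2-SVP in the gas phase and a barrier is counted from the reactant at its lowest located minimum.

Three single-point levels stand beside the geometry's own, and we take them one at a time. For the first of them, with B3LYP-D3(BJ)/def2-SVP as the reference, B3LYP/6-31G(d)//B3LYP-D3(BJ)/def2-SVP moves the barrier, counted from the reactant at its lowest located minimum, by no more than 0.1 kcal/mol, in electronic energy in the gas phase: the two values count as about the same. The second keeps the basis set of the first, and here from B3LYP-D3(BJ)/def2-SVP to B3LYP-D3(BJ)/6-31G(d)//B3LYP-D3(BJ)/def2-SVP the barrier, counted from the reactant at its lowest located minimum, moves by 0.0 kcal/mol: the two values count as about the same; both barriers are in electronic energy in the gas phase. The third changes both functional and basis set, and for it with B3LYP-D3(BJ)/def2-SVP as the reference, M06-2X/6-311+G(d,p)//B3LYP-D3(BJ)/def2-SVP gives a barrier, counted from the reactant at its lowest located minimum, that is 1.1 kcal/mol higher, in electronic energy in the gas phase.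

Now we can write the heights themselves on the board. With the saddle point and the minima on both sides kept as optimised at B3LYP-D3(BJ)/def2-SVP, the barrier in electronic energy above the reactant at its lowest located minimum in the gas phase comes to 1.5 kcal/mol at B3LYP-D3(BJ)/def2-SVP, 1.4 kcal/mol at B3LYP/6-31G(d), 1.5 kcal/mol at B3LYP-D3(BJ)/6-31G(d) and 2.6 kcal/mol at M06-2X/6-311+G(d,p).

Next comes the right-hand side of the step, the six-membered ring `Cc1nncc(C=O)c1C` and dinitrogen `N#N`. How does the whole step come out, level by level? The geometry's own level gives a -55.3 kcal/mol reaction energy at B3LYP-D3(BJ)/def2-SVP in the gas phase, in electronic energy, between the separate, relaxed molecules of the two sides. The first single point brings a -58.6 kcal/mol reaction energy at B3LYP/6-31G(d)//B3LYP-D3(BJ)/def2-SVP in the gas phase, in electronic energy, between the separate, relaxed molecules of the two sides. The second brings a -53.5 kcal/mol reaction energy at B3LYP-D3(BJ)/6-31G(d)//B3LYP-D3(BJ)/def2-SVP in the gas phase, in electronic energy, between the separate, relaxed molecules of the two sides. The third closes the column with a -57.6 kcal/mol reaction energy at M06-2X/6-311+G(d,p)//B3LYP-D3(BJ)/def2-SVP in the gas phase, in electronic energy, between the separate, relaxed molecules of the two sides.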